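Can you walk me through this step bond by bond, `CC[C@H:6]([O:1][CH:3]=[CH2:8])[C:5]#[C:9]C>>CC[CH:6]=[C:5]=[C:9](C)[CH2:8][CH:3]=[O:1]`, and tell me how high the climb is?

Gladly, and we start with what sits on the reacting atoms. C6 carries an ethyl group and a hydrogen, and it is bonded to O1 and to C5. C5 is one end of the triple bond, and C9 at the other end carries a methyl group. O1 links C6 to C3, and C3 is double-bonded to the terminal carbon C8.

Now read across the arrow. C8-C9 forms and O1-C6 breaks. C3-O1 rises to a double bond, C8-C3 drops to a single bond, C6-C5 rises to a double bond, and C5-C9 drops from a triple to a double bond. On the right, C6 still bears the ethyl group, C9 still bears the methyl group, and C8 is a methylene between C9 and the aldehyde carbon C3.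

As drawn, from left to right, this step is a propargyl Claisen-type [3,3]-sigmatropic rearrangement to an allene.

In the computed transition state, the group on the carbon losing its bond to oxygen is pseudo-equatorial: seen along the breaking bond, it lies farther than that carbon's hydrogen from the carbon beyond the oxygen; the pseudo-axial arrangement was not computed, so this barrier is that of the pseudo-equatorial arrangement alone and is not shown to be the reaction's lowest.

What would one expect from the structures alone? One would expect a single cyclic transition state, with both bond changes in one concerted event. The forecaster reasoned that C6 would stabilize positive charge as O1-C6 stretched. It thought that bending the triple bond at C9 toward the allene would be costly. The forecaster concluded that O1-C6 would change before C8-C9. The forecaster judged that forming a carbonyl would make the reaction strongly exothermic, and that this would keep the transition state central. For the height, the forecaster reasoned that substitution at C6 would ease the cleavage slightly, and that bending the alkyne would add somewhat to the cost. The barrier should then stand a little below that of the unsubstituted parent.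

Let us turn to the calculation, where unless something else is named, an energy here is an electronic energy at B3LYP-D3(BJ)/def2-SVP in the gas phase, and a barrier is counted from the minimum at the reactant end of the path. Bond orders are Wiberg bond orders in the IAO basis.

Where does the transition state lie? The transition state lies at 39% of the stretch of the path in which the bonds change. The pair to read there is C8-C9 and O1-C6: at 39% of the stretch of the path in which the bonds change the electronic energy at B3LYP-D3(BJ)/def2-SVP in the gas phase is 25.2 kcal/mol above the minimum at the reactant end of the path, with C8-C9 at 2.30 Å (bond order 0.28), O1-C6 at 1.89 Å (0.44).

For the height of the climb, the calculation gives a barrier in electronic energy above the minimum at the reactant end of the path at ωB97M-V/def2-TZVP//B3LYP-D3(BJ)/def2-SVP in the gas phase that comes to 30.8 kcal/mol. Beside it stands a barrier in electronic energy above the minimum at the reactant end of the path at B3LYP-D3(BJ)/def2-SVP in the gas phase that comes to 25.2 kcal/mol. The blind forecast of 28.0 kcal/mol for the barrier in electronic energy above the minimum at the reactant end of the path at B3LYP-D3(BJ)/def2-SVP in the gas phase lies 2.8 kcal/mol over the calculated value.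

How far have the bonds come at that saddle point? The blind forecast that the transition state would be central holds: judged by how far the bond changes have come at the transition state, 40% on average (under 40% early, over 60% late), the transition state is central; the per cent of the stretch says where it lies on the way, which is another measure. The blind forecast that the path would run in one stage holds: the path runs in one stage.

And C8-C9 and O1-C6, in what sequence do they change? The forecast that O1-C6 would change before C8-C9 along the path has the numbers leaning its way: the bond orders at the transition state put O1-C6 ahead, though the lead is not wide enough on every measure for a firm call.

Then look again at C8-C9 and O1-C6: at 98% of the stretch of the path in which the bonds change the electronic energy at B3LYP-D3(BJ)/def2-SVP in the gas phase is 5.2 kcal/mol below the minimum at the reactant end of the path, with C8-C9 at 1.58 Å (bond order 0.91), O1-C6 at 2.38 Å (0.04).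

At 98% of that stretch the path is not yet at its end: the energy there lies 14.6 kcal/mol above the minimum at the product end of the path. Overall the step has a -19.8 kcal/mol reaction energy in electronic energy between the minima at the two ends of the path at B3LYP-D3(BJ)/def2-SVP in the gas phase.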